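The groups on and next to the reacting atoms can be read directly from the drawing of the step: `CO[B:4](OC)[CH2:1]/[CH:3]=[CH:8]/Cl.C[CH:5]=[O:7]>>CO[B:4](OC)[O:7][C@@H:5](C)[C@H:8](Cl)[CH:3]=[CH2:1]`. As drawn, from left to right, this step is an allylboration of an aldehyde.

On the left stand two molecules. One is a boronic ester: the boron atom B4 carries two methoxy groups and the methylene carbon C1. C1 is joined to C3, and C3 is double-bonded to C8, the carbon that bears the chlorine; across that double bond, the chlorine and C1 are drawn trans. The other molecule is acetaldehyde, with a methyl group and a hydrogen on its carbonyl carbon C5, and with the carbonyl oxygen O7. On the right stands a single molecule, a borate ester. Two bonds are new on this side. C8-C5 forms between the chlorine-bearing carbon and the former carbonyl carbon, and B4-O7 forms between boron and the former carbonyl oxygen. One bond is gone: C1-B4 breaks. Within the three-carbon chain, C3-C1 rises to a double bond and C8-C3 drops to a single bond, which gives a vinyl group on C8. O7-C5 also drops to a single bond. C5 and C8 each hold a double bond on the left; on the right, each is a stereocentre drawn with a defined configuration.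

Each reaction energy is the difference between the separate, relaxed molecules of the two sides: what the product side has, less what the reactant side has; energies, geometries and harmonic frequencies alike come from B3LYP-D3(BJ)/def2-SVP, gas phase; in this class two molecules become one. For this step the calculation gives a reaction energy of -46.2 kcal/mol in electronic energy and of -42.2 kcal/mol with zero-point energy: its correction is +4.0 kcal/mol. Zero-point energy is what vibrations hold even at absolute zero; where two molecules join, part of their translation and rotation turns into new vibrations, which add to the product side's zero-point energy. Over 22,029 computed steps of every class in which two molecules become one (up to 28 non-hydrogen atoms), +4.5 kcal/mol is the median correction, and from +3.4 kcal/mol to +5.6 kcal/mol lie four in five; for a step whose class is not counted, that gives: electronic reaction energy plus 4.5 kcal/mol, margin 1.1 kcal/mol. That count is mostly of cycloadditions, though, and a whole class of any kind can lie outside its margin. Set apart as this class, 98 counted steps show a median correction of +4.0 kcal/mol, with +3.3 kcal/mol to +4.6 kcal/mol for four in five; this step lies inside that range. With the class known, add 4.0 kcal/mol to a further step's electronic reaction energy to get the one with zero-point energy, with a margin of 0.7 kcal/mol, as far as that range reaches from the median; the margins told here describe the correction's spread, not the reaction energy's accuracy. On this step, by the count of molecules alone, -46.2 kcal/mol plus 4.5 kcal/mol gives -41.7 kcal/mol, 0.5 kcal/mol from the computed -42.2 kcal/mol: inside the count's margin of 1.1 kcal/mol. The class's rule on this step: -46.2 kcal/mol plus 4.0 kcal/mol gives -42.2 kcal/mol, which is the computed value to the tenth; the nearer estimate is the class's.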